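Which bonds change in the step `C[C:4]1=[C:8](C(F)(F)F)[C@H:5]2[C:9](=O)[O:2][C@@H:11]1[CH:6]=[CH:7]2>>O=[C:9]=[O:2].C[c:4]1[cH:11][cH:6][cH:7][cH:5][c:8]1C(F)(F)F`, and what stands on each side of it?

The step drawn here, read from left to right, is a retro-Diels-Alder loss of carbon dioxide from the bicyclic adduct of a 2-pyrone and an alkyne.

C5-C9 and C11-O2 are the two bonds that break, and the drawing has no bond forming between atoms that were apart. The reactant `C[C:4]1=[C:8](C(F)(F)F)[C@@H:5]2[CH:7]=[CH:6][C@H:11]1[O:2][C:9]2=O` is a bicycle with C5 and C11 as bridgeheads, each carrying one hydrogen. One bridge runs through C4 and C8, joined by a double bond; a second runs through C6 and C7, also joined by a double bond; the third is the lactone unit of C9 and O2, in which C9 carries the carbonyl oxygen and O2 is bonded to C11. C4 bears a methyl group and is bonded to C11. C8 bears the trifluoromethyl group and is bonded to C5. On the product side stand two molecules. Carbon dioxide `O=[C:9]=[O:2]` takes C9 and both its oxygens, and O2-C9 rises to a double bond. The other product, `C[c:4]1[cH:11][cH:6][cH:7][cH:5][c:8]1C(F)(F)F`, is a benzene ring of C4, C8, C5, C7, C6 and C11, with the methyl and trifluoromethyl groups on the neighbouring carbons C4 and C8. In that ring C5-C7, C5-C8, C6-C11 and C11-C4 gain double-bond character, and C7-C6 and C8-C4, double in the reactant, are ring bonds of the benzene.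

A reaction energy is the difference between the separate, relaxed molecules of the two sides; both levels are run on one set of geometries, from B3LYP-D3(BJ)/def2-SVP; the comparison is of electronic energies in the gas phase. At B3LYP/def2-SVP this step's reaction energy is -52.8 kcal/mol; at B3LYP-D3(BJ)/def2-SVP it is -47.5 kcal/mol: the reaction energy shifts by +5.3 kcal/mol. In this class, with 367 steps counted, the shift has its median at +5.7 kcal/mol; +5.4 kcal/mol to +6.4 kcal/mol holds eight of ten; this step is among those counted and lies under that span. As to a further step of the class, the estimate of the reaction energy at B3LYP-D3(BJ)/def2-SVP is the value at B3LYP/def2-SVP plus 5.7 kcal/mol; 0.7 kcal/mol is the margin (how far that span reaches from its median); what the margin covers is the shift's spread among the counted steps, not the error of either level. On this step: -52.8 kcal/mol plus 5.7 kcal/mol gives -47.1 kcal/mol; at B3LYP-D3(BJ)/def2-SVP the calculation gives -47.5 kcal/mol; the two values lie 0.4 kcal/mol apart, inside the margin; a step beyond the span's end nearer the median can still lie inside the margin, which is the span's longer side.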